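`[N-:2]=[N+:9]=[O:6].C1CC1[CH:4]=[CH2:8]>>C1CC1[C@@H:4]1[N:2]=[N:9][O:6][CH2:8]1`

`[N-:2]=[N+:9]=[O:6].CC(C)(C)[CH:4]=[CH2:8]>>CC(C)(C)[C@H:4]1[N:2]=[N:9][O:6][CH2:8]1`

Read from left to right, both reactions drawn here are of one class: each is a 1,3-dipolar cycloaddition of nitrous oxide to an alkene.

The single change between the two structures is the group on C4: a cyclopropyl group, a three-membered carbon ring joined through one ring carbon, in the cyclopropyl member, and a tert-butyl group, a carbon bearing three methyl groups, in the tert-butyl member. That group sits directly on C4, an atom that gains a bond. The partner in both members is nitrous oxide, the chain N2, N9, O6, with a negative formal charge on N2 and a positive one on N9. The alkene carbons are C4 and C8, and C8 is an unsubstituted methylene end. Two bonds form: O6-C8 and N2-C4. As drawn, no bond breaks outright: O6-N9 drops to a single bond, and C8-C4 drops to a single bond. N2 and N9 are drawn with a double bond on both sides of the arrow. Each product is a neutral five-membered ring running C4, N2, N9, O6, C8, with the cyclopropyl or tert-butyl group on C4.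

Which barrier is the lower is said only for gaps over 1.0 kcal/mol; each structure is the one optimised in the gas phase, with the solvent model added by a single-point calculation; all barriers here are electronic energies from one level, B3LYP-D3(BJ)/def2-SVP; for either member a barrier is the height above the separated molecules.

In the gas phase the barrier is 24.8 kcal/mol for the cyclopropyl member and 23.6 kcal/mol for the tert-butyl member; the gap is 1.2 kcal/mol, and the lower barrier is the tert-butyl member's.

The cyclopropyl member's barrier stands at 24.9 kcal/mol and the tert-butyl member's at 23.8 kcal/mol in a conductor-like polarizable continuum model of acetonitrile, a gap of 1.1 kcal/mol with the tert-butyl member as the lower.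

Set against the gas phase, the conductor-like model of acetonitrile moves the cyclopropyl member's barrier by +0.1 kcal/mol and the tert-butyl member's by +0.2 kcal/mol; with its sign, as the tert-butyl member's barrier less the cyclopropyl member's, the gap reads -1.2 kcal/mol and then -1.1 kcal/mol: a move of 0.1 kcal/mol.

Across 214 counted pairs of 201 reactions in this class, barriers move by 0.4 kcal/mol in the median, gaps by 0.5 kcal/mol, each taken without its sign; in eight of ten pairs the gap moves by 1.0 kcal/mol at most; counted over the 120 pairs whose gap is called in the gas phase: the same order in the conductor-like model of acetonitrile in 108, the other order in none, too close to call in 12; the count takes in this pair too.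

For a further pair of this class, carry the gap over from the gas phase to the conductor-like model of acetonitrile unchanged and allow 1.0 kcal/mol, which covers eight cases of ten; the barriers themselves move no further in this class: 0.4 kcal/mol in the median against 0.5 kcal/mol; what is counted is what the change of medium does to a pair's gap, not the error of the continuum model.

This pair's own move of the gap, 0.1 kcal/mol, lies within the 1.0 kcal/mol that covers eight cases of ten; the tert-butyl member has the lower barrier in the gas phase and in the conductor-like model of acetonitrile alike: the order holds.

How often such an estimate holds was counted on some computed cases of the class; for further cases it may hold less often.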